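Both paths in this case start from one molecule, `CCOC(=O)[CH2:5][C:11](C)([CH3:9])[N+:7](=[O:3])[O-:8]`, and they differ in the hydrogen that leaves with the nitro group. The tertiary carbon C11 carries the nitro group, two methyl groups and a methylene group, and that methylene group is bonded to the carbonyl carbon of the ethyl ester. On either path the nitro oxygen O8 receives a hydrogen. The carbon that gives up this hydrogen separates the two paths.

The methyl hydrogen path is drawn as `CCOC(=O)C[C:11](C)([CH3:9])[N+:7](=[O:3])[O-:8]>>CCOC(=O)C[C:11](C)=[CH2:9].[N:7](=[O:3])[OH:8]`. Here H9-O8 forms, H9-C9 breaks and C11-N7 breaks, with C9 one of the two methyl carbons. The products are `[CH2:9]=[C:11](C)CC(=O)OCC` and `O=NO`. C9-C11 rises to a double bond.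

The methylene hydrogen path is drawn as `CCOC(=O)[CH2:5][C:11](C)(C)[N+:7](=[O:3])[O-:8]>>CCOC(=O)[CH:5]=[C:11](C)C.[N:7](=[O:3])[OH:8]`. Here H5-O8 forms, H5-C5 breaks and C11-N7 breaks, with C5 the methylene carbon beside the ester group. The products are `CCOC(=O)[CH:5]=[C:11](C)C` and `[O:3]=[N:7][OH:8]`. C5-C11 rises to a double bond. Each path forms one bond and breaks two. C11-N7 is common to both, while the hydrogen and its carbon differ.

The paths can be followed through their bond orders: the bond orders are of Wiberg's kind, in the IAO basis, at B3LYP-D3(BJ)/def2-SVP. How far have the three forming and breaking bonds come at each transition state? How high is each barrier above the shared reactant? And in what do the two transition states differ?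

Take first the methyl hydrogen path. The calculation locates H9-O8 at 1.26 Å and H9-C9 at 1.37 Å and C11-N7 at 2.27 Å at the transition state of the methyl hydrogen path. The three forming and breaking bonds have made 63% of their change in bond order on average. Of the two bonds to H9, at the transition state of the methyl hydrogen path, H9-C9 and H9-O8 are about equally far along.

Now the methylene hydrogen path: the optimised structure has H5-O8 at 1.22 Å and H5-C5 at 1.43 Å and C11-N7 at 2.12 Å at the transition state of the methylene hydrogen path. In this structure the ester carbonyl group is s-cis to the forming C5-C11 double bond. The three forming and breaking bonds have made 62% of their change in bond order on average. Between the bond at C11 and the bond at C5, C11-N7 and H5-C5 are about equally far along at the transition state of the methylene hydrogen path.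

Next come the barriers. For the heights of the two paths, unless something else is named, an energy here is an electronic energy at ωB97M-V/def2-TZVP on geometries from B3LYP-D3(BJ)/def2-SVP in the gas phase and a barrier is counted from the reactant at its lowest located minimum. Going from the methylene hydrogen path to the methyl hydrogen path raises the barrier in electronic energy above the reactant at its lowest located minimum at ωB97M-V/def2-TZVP//B3LYP-D3(BJ)/def2-SVP in the gas phase by 4.2 kcal/mol, from 42.3 kcal/mol to 46.5 kcal/mol. The methylene hydrogen path is favoured over the methyl hydrogen path, of the paths computed.

Each path also has its own alkene among the products. Between the two sides of each reaction, the reaction energy in electronic energy between the separate, relaxed molecules of the two sides at ωB97M-V/def2-TZVP//B3LYP-D3(BJ)/def2-SVP in the gas phase on the methyl hydrogen path, 23.3 kcal/mol, is higher than that on the methylene hydrogen path, 19.7 kcal/mol.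

Now the transition states side by side. On the progress of the bonds, the mean share of their change in bond order that the three forming and breaking bonds have made at the transition state of the methylene hydrogen path, 62%, and that at the transition state of the methyl hydrogen path, 63%, are about the same. As for their place on the path, the transition state is late in both paths. How evenly do the three bonds change on each path? The synchronicity at the transition state of the methyl hydrogen path, 0.89, is smaller than that at the transition state of the methylene hydrogen path, 0.97.

The bond common to both paths is C11-N7. C11-N7 at the transition state of the methylene hydrogen path, 2.12 Å, is shorter than that bond at the transition state of the methyl hydrogen path, 2.27 Å. Does the barrier go along with the C11-N7 distance at the transition state?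

In this pair the lower barrier in electronic energy above the reactant at its lowest located minimum at ωB97M-V/def2-TZVP//B3LYP-D3(BJ)/def2-SVP in the gas phase goes with the shorter C11-N7 distance at the transition state.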